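Start with the groups on and next to the reacting atoms, and keep the drawing in front of you: `C=C/[CH:4]=[N+:9](/C)[O-:2].c1coc([C:5]#[N:1])n1>>C=C[C@@H:4]1[N:9](C)[O:2][C:5](c2ncco2)=[N:1]1`. As drawn, from left to right, this step is a 1,3-dipolar cycloaddition of a nitrone to a cyano group. What sits on the nitrone carbon? C4 carries a vinyl group and one hydrogen, and its double bond runs to N9. That nitrogen bears a methyl group and the formal positive charge, and O2, attached to N9, has the formal negative charge. And the other molecule? Its cyano carbon C5 is attached to an oxazole ring, at the ring carbon between the ring oxygen and the ring nitrogen, and a triple bond joins C5 to the terminal nitrogen N1. Which bonds change? C4-N1 forms and O2-C5 forms, which closes a five-membered ring of C4, N9, O2, C5 and N1 in the product. C4-N9 drops to a single bond, and N1-C5 drops to a double bond. N9 and O2 carry no formal charge in the product. What has become of C4? It now has four different neighbours, and the product is drawn as one of its two mirror forms. All barriers rest on electronic energies from B3LYP-D3(BJ)/def2-SVP; each barrier stands above the separated molecules; a solvent model enters by single points alone, on the geometries optimised in the gas phase. For this step a barrier of 11.6 kcal/mol in the gas phase stands beside one of 12.2 kcal/mol in a conductor-like polarizable continuum model of toluene; that makes a shift of +0.6 kcal/mol. Looking at all 56 counted steps of this class, the median shift of the barrier is +2.2 kcal/mol; eight of ten lie between +0.9 kcal/mol and +3.3 kcal/mol; this step belongs to those counted and lies below that span. When a further step of the class is taken up, add 2.2 kcal/mol to its barrier in the gas phase to estimate the one in the conductor-like model of toluene, the margin being 1.3 kcal/mol, the farthest that the span runs from its median; what the margin covers is the shift's spread among the counted steps, not a model's error; more than half of the median shift is margin here (1.3 kcal/mol of 2.2 kcal/mol): the direction carries to a further step, the size much less so. With this step's own numbers the rule reads 11.6 kcal/mol plus 2.2 kcal/mol, or 13.8 kcal/mol, and the calculation in the conductor-like model of toluene has 12.2 kcal/mol; the gap, 1.6 kcal/mol, lies outside the margin; with nothing added the gap would be 0.6 kcal/mol: on this step the rule does worse than leaving the barrier as it is.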